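`c1coc(/[CH:7]=[CH:4]/[CH:8]=[CH2:2])c1.NC(=O)[CH:5]=[CH2:6]`

The ring of atoms in which the bonds change holds six atoms at the saddle point, C2, C8, C4, C7, C6 and C5, and the step that builds it is `c1coc(/[CH:7]=[CH:4]/[CH:8]=[CH2:2])c1.NC(=O)[CH:5]=[CH2:6]>>NC(=O)[C@H:5]1[CH2:2][CH:8]=[CH:4][C@@H:7](c2ccco2)[CH2:6]1`. As drawn, from left to right, this step is a Diels-Alder reaction. On the left, the four-carbon chain C2, C8, C4, C7 carries a furan ring on C7, and the double bond C5-C6 carries the carbamoyl group on C5. Two bonds form, C2-C5 and C7-C6, and the drawn product is a six-membered carbocycle with the furan ring on C7 and the carbamoyl group on C5. Inside that ring, C8-C4 rises to a double bond, C2-C8 drops to a single bond, C4-C7 drops to a single bond and C5-C6 drops to a single bond.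

The saddle point of this step is endo, with the carbamoyl group as the reference group, and s-cis at the carbonyl group on C5. That saddle point and the minima on both sides were optimised at B3LYP-D3(BJ)/def2-SVP in the gas phase, and every other level named here is a single point on those geometries. Several questions stand open. How high is the barrier at the level of the geometries? What does each further level give for this same saddle point? What reaction energy belongs to each level? And how far does each single-point barrier stand from the first one?

Here the level is B3LYP-D3(BJ)/def2-SVP in the gas phase, energies are told in electronic energy and a barrier is measured from the separated molecules, save where something else is named. The geometries' own level comes first, and the step shows a barrier of 13.3 kcal/mol at B3LYP-D3(BJ)/def2-SVP in the gas phase, in electronic energy, above the separated molecules. Taking the single points one functional after another, the calculation yields a barrier of 17.2 kcal/mol at B3LYP-D3(BJ)/def2-TZVP//B3LYP-D3(BJ)/def2-SVP in the gas phase, in electronic energy, above the separated molecules. The next single point carries a barrier of 24.1 kcal/mol at B3LYP/6-31G(d)//B3LYP-D3(BJ)/def2-SVP in the gas phase, in electronic energy, above the separated molecules. Another functional then enters, with a barrier of 14.9 kcal/mol at M06-2X/6-31G(d)//B3LYP-D3(BJ)/def2-SVP in the gas phase, in electronic energy, above the separated molecules. Its second basis set brings a barrier of 16.3 kcal/mol at M06-2X/6-311+G(d,p)//B3LYP-D3(BJ)/def2-SVP in the gas phase, in electronic energy, above the separated molecules. The final single point stands at a barrier of 20.2 kcal/mol at ωB97X-D/def2-TZVP//B3LYP-D3(BJ)/def2-SVP in the gas phase, in electronic energy, above the separated molecules.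

Now the reaction energies, in the same order of levels. For the geometries' own level, the step has a -38.5 kcal/mol reaction energy at B3LYP-D3(BJ)/def2-SVP in the gas phase, in electronic energy, between the separate, relaxed molecules of the two sides. The first single point carries a -30.3 kcal/mol reaction energy at B3LYP-D3(BJ)/def2-TZVP//B3LYP-D3(BJ)/def2-SVP in the gas phase, in electronic energy, between the separate, relaxed molecules of the two sides. The next one comes out with a -26.6 kcal/mol reaction energy at B3LYP/6-31G(d)//B3LYP-D3(BJ)/def2-SVP in the gas phase, in electronic energy, between the separate, relaxed molecules of the two sides. Another functional then shows a -45.9 kcal/mol reaction energy at M06-2X/6-31G(d)//B3LYP-D3(BJ)/def2-SVP in the gas phase, in electronic energy, between the separate, relaxed molecules of the two sides. Its second basis set brings a -41.6 kcal/mol reaction energy at M06-2X/6-311+G(d,p)//B3LYP-D3(BJ)/def2-SVP in the gas phase, in electronic energy, between the separate, relaxed molecules of the two sides. The final single point stands at a -40.6 kcal/mol reaction energy at ωB97X-D/def2-TZVP//B3LYP-D3(BJ)/def2-SVP in the gas phase, in electronic energy, between the separate, relaxed molecules of the two sides.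

How far, then, does each single-point barrier stand from the barrier at the level of the geometries? Starting again with the first single point, set against B3LYP-D3(BJ)/def2-SVP, B3LYP-D3(BJ)/def2-TZVP//B3LYP-D3(BJ)/def2-SVP raises the barrier, counted from the separated molecules, by 3.9 kcal/mol; both barriers are in electronic energy in the gas phase. For the next one, set against B3LYP-D3(BJ)/def2-SVP, B3LYP/6-31G(d)//B3LYP-D3(BJ)/def2-SVP raises the barrier, counted from the separated molecules, by 10.8 kcal/mol; both barriers are in electronic energy in the gas phase. Turning to the other functional, set against B3LYP-D3(BJ)/def2-SVP, M06-2X/6-31G(d)//B3LYP-D3(BJ)/def2-SVP raises the barrier, counted from the separated molecules, by 1.6 kcal/mol; both barriers are in electronic energy in the gas phase. With its second basis set, set against B3LYP-D3(BJ)/def2-SVP, M06-2X/6-311+G(d,p)//B3LYP-D3(BJ)/def2-SVP raises the barrier, counted from the separated molecules, by 3.0 kcal/mol; both barriers are in electronic energy in the gas phase. Finally, set against B3LYP-D3(BJ)/def2-SVP, ωB97X-D/def2-TZVP//B3LYP-D3(BJ)/def2-SVP raises the barrier, counted from the separated molecules, by 6.9 kcal/mol; both barriers are in electronic energy in the gas phase.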